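`[CoH:3]<-1(<-[CH2:4]=[CH:2]1c1c(scc1)CN[C@H]1[C@@H]([C@H]2C([C@H](C2)C1)(C)C)C)(<-[P:5](C)(c1ccccc1)C)(<-[C-]#[O+])<-[C-]#[O+]`

Around Co3 sit a hydride, H3, and a vinyl group, C2 and C4, with C2 attached to a thiophene ring. The ring carbon beside that attachment, next to sulfur, carries a methylene and a secondary amine, and the amine ends in a pinanyl group, a bicyclic cage with three methyl groups. Here is the step, start to end: `[CoH:3]<-1(<-[CH2:4]=[CH:2]1c1c(scc1)CN[C@H]1[C@@H]([C@H]2C([C@H](C2)C1)(C)C)C)(<-[P:5](C)(c1ccccc1)C)(<-[C-]#[O+])<-[C-]#[O+]>>[Co:3](<-[P:5](C)(C)c1ccccc1)([C@H:2]([CH3:4])c1ccsc1CN[C@H]1[C@H](C)[C@H]2C(C)([C@@H](C1)C2)C)(<-[C-]#[O+])<-[C-]#[O+]`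

An arrow in the drawing marks a ligand atom that lends electrons to the metal, and neighbouring carbons with arrows are held side-on as one unit. In the starting complex Co3 holds dimethylphenylphosphine and two carbon monoxide ligands. The step is a hydride shift from cobalt to the end carbon of a bound alkene. C4-H3 forms while Co3-H3 and Co3-C4 turn into an agostic contact. The thiophene, the amine arm and the cage stay as drawn, and C2 ends as a carbon on cobalt carrying C4 as a methyl group. A neural network potential named OrbMol v2 provided energies and coordinates; OrbMol v2 imitates ωB97M-V/def2-TZVPD, and a small network trained at that level on like steps corrected geometries and energies alike.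

Now for what the drawing leaves open. Which spin state does the complex take? The complex was treated as a singlet throughout. How does the alkene lie against the cobalt and its hydride? At the start the alkene lies across the line from Co3 to H3, and at the saddle point it is still partly turned. Where does the phosphine go? On Co3, P5 starts opposite H3, and at the end it stands beside H3. Does the metal keep hold of the new methyl group at the end? At the end H3 and C4 are held by Co3 in an agostic contact, which the drawing leaves out.

How far along is the moving hydrogen at the top? Co3-H3 comes to 1.49 Å at the top, against 1.46 Å at the outset and 1.74 Å at the finish, and C4-H3 runs from 1.64 Å at the top to 1.17 Å at the finish. What do the carbons do meanwhile? At the top Co3-C4 is 2.09 Å; it is 2.05 Å at the outset and 2.19 Å at the finish. Co3-C2 moves from 2.08 Å at the top to 1.97 Å at the finish, and C2-C4 moves from 1.40 Å at the outset to 1.41 Å at the top and to 1.50 Å at the finish. What do the angles look like at that point? The angle C2-Co3-H3 is 87° at the top, and the angle Co3-H3-C4 measures 84° at the top.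

What does the step cost, and where does it end? The zero is the starting form, with gas-phase electronic energy. The step faces a 9.0 kcal/mol barrier. One starting conformer underlies the barrier. End minus start comes to 0.6 kcal/mol, and the two count as level. The electronic energies hold no zero-point energy, and a hydrogen moves in this step. Forms with the ligands rearranged were not computed, and no other reactive group of the molecule was tested. Which carbon ends on cobalt was set by the drawing and not found by the calculation.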